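`CC[N:8]=[N+:5]=[N-:9].C[C:1](C1CCC1)=[CH2:4]`

Five atoms make up the ring in which the bonds change: N8, N5 and N9 of the azide, C1 and C4 of the alkene. The step as drawn is `CC[N:8]=[N+:5]=[N-:9].C[C:1](C1CCC1)=[CH2:4]>>CC[N:8]1[N:5]=[N:9][C@@:1](C)(C2CCC2)[CH2:4]1`. The step drawn here, read from left to right, is a 1,3-dipolar cycloaddition of an azide to an alkene.

The azide `CC[N:8]=[N+:5]=[N-:9]` is a chain of three nitrogens. N8 carries the ethyl group, N5 in the middle bears the formal positive charge, and N9 at the open end bears the formal negative charge. The alkene `[CH2:4]=[C:1](C)C1CCC1` has its double bond between C1 and C4. C4 is a methylene end with two hydrogens, and C1 carries a methyl group and a cyclobutyl ring.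

Two bonds form, N8-C4 and N9-C1, and they join the two ends of the nitrogen chain to the two carbons of the alkene. C4-C1 drops to a single bond. N8-N5 drops to a single bond. In the product `CC[N:8]1[CH2:4][C@:1](C)(C2CCC2)[N:9]=[N:5]1`, N8 holds the ethyl group, N5 and C4, and N5 and N9 are joined by a double bond. C1 has four different neighbours there: N9, C4, the methyl group and the cyclobutyl ring. The cyclobutyl ring stays as drawn on both sides of the arrow.

Following the step along its path needs its conventions. The level is B3LYP-D3(BJ)/def2-SVP in the gas phase, the energies are given in electronic energy and a barrier is counted from the complex of the two partners, unless something else is named. Throughout, bond orders are Wiberg bond orders in the IAO basis.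

The part of the path to follow is the stretch in which the bonds change. Where on it does the transition state lie? The transition state is reached at 42% of the stretch of the path in which the bonds change. The bonds to look at there are N8-C4 and N9-C1: the point at 42% of the stretch of the path in which the bonds change has an electronic energy at B3LYP-D3(BJ)/def2-SVP in the gas phase of 19.4 kcal/mol above the complex of the two partners, with 2.15 Å for N8-C4 (bond order 0.33), 2.18 Å for N9-C1 (0.33).

How high is the barrier of the step? The calculation gives a 19.4 kcal/mol barrier at B3LYP-D3(BJ)/def2-SVP in the gas phase, in electronic energy, above the complex of the two partners. Beside it stands a 24.4 kcal/mol barrier at ωB97M-V/def2-TZVP//B3LYP-D3(BJ)/def2-SVP in the gas phase, in electronic energy, above the complex of the two partners.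

Is the transition state early or late? Early or late is judged here by the bond orders: on average the two forming bonds have come 34% of their way at the transition state (early under 40%, late over 60%), which makes it early; the place on the way, in per cent of the stretch, is a second measure. Along the path the bonds change in one stage.

What do N8-C4 and N9-C1 look like on the way down from the transition state? The point at 75% of the stretch of the path in which the bonds change has an electronic energy at B3LYP-D3(BJ)/def2-SVP in the gas phase of 5.8 kcal/mol above the complex of the two partners, with 1.80 Å for N8-C4 (bond order 0.75), 1.84 Å for N9-C1 (0.72). From the point at 75% of that stretch the energy has 29.9 kcal/mol yet to fall to the minimum at the product end of the path. The step as a whole has a reaction energy of -24.1 kcal/mol at B3LYP-D3(BJ)/def2-SVP in the gas phase, in electronic energy, between the minima at the two ends of the path.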